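Start with the groups on the labelled atoms, and read them off this drawing: `CC[n:6]1[n:7][c:5](-c2ccc(C(=O)OC)cc2)[o:9][c:2]1=O>>CC[N-:6][N+:7]#[C:5]c1ccc(C(=O)OC)cc1.O=[C:2]=[O:9]`. The step drawn here, read from left to right, is a loss of carbon dioxide from a 1,3,4-oxadiazol-2(3H)-one to a nitrile imine. What do you see in the reactant, `CC[n:6]1[n:7][c:5](-c2ccc(C(=O)OC)cc2)[o:9][c:2]1=O`? You see a ring of five atoms, running N6, N7, C5, O9, C2 and back to N6. What sits on N6? An ethyl group, and the ring neighbours of that nitrogen are N7 and C2. N7 carries no substituent. What sits on C5? A phenyl ring, and that phenyl ring carries a methyl ester group para to C5. The ring neighbours of C5 are N7 and O9. C2 is a carbonyl carbon: it bears a double-bonded oxygen outside the ring and stands between O9 and N6.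

Which bonds must break? Two of them, C5-O9 and N6-C2, and both are ring bonds. Between them lie O9 and C2, and these two atoms leave with the carbonyl oxygen as one small molecule, `O=[C:2]=[O:9]`. What is new in it? C2-O9 rises to a double bond, and C2 now bears two double-bonded oxygens. What is new in the other product, `CC[N-:6][N+:7]#[C:5]c1ccc(C(=O)OC)cc1`? It is an open chain, with C5-N7 drawn as a triple bond. C5 now bears only N7 and the phenyl ring, N7 bears a positive charge, and N6 bears a negative charge beside its ethyl group.

Counted from the reactant at its lowest located minimum: electronic energies, gas phase, geometries from B3LYP-D3(BJ)/def2-SVP throughout. +1.5 kcal/mol: by so much this step's barrier moves from M06-2X/def2-TZVP, 59.9 kcal/mol, to ωB97M-V/def2-TZVP, 61.4 kcal/mol. Computed alike, 111 steps of its class show a median move of +0.9 kcal/mol; eight of ten of those steps lie between +0.5 kcal/mol and +1.5 kcal/mol: this step lies at the upper edge of that span. On a next step computed alike the M06-2X/def2-TZVP barrier and the class's median together estimate the barrier that ωB97M-V/def2-TZVP would give, allowance 0.6 kcal/mol: for eight of ten or more of the counted steps the allowance was enough. Before anything is added, this step's two barriers stand 1.5 kcal/mol apart; once the median is added the distance is 0.6 kcal/mol (the sum: 60.8 kcal/mol): within the allowance. This step is itself among the 111 steps counted.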